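Start with the drawn partners. `C[C:1]#[N+:7][CH2-:4]` has a methyl group on C1, C1 is tied to N7 by a triple bond, and N7 is tied to the methylene end C4. The formal charges sit on N7 (plus) and C4 (minus). `CO/[CH:9]=[CH:3]/[N+](=O)[O-]` is a two-carbon alkene: C9 carries the methoxy group, C3 carries the nitro group, and each of them keeps one hydrogen. C1 and C4 are the two ends that can bond, C3 and C9 are the two carbons that can receive them, and that gives two pairings. Each drawn product holds a five-membered ring.

One pairing is `C[C:1]#[N+:7][CH2-:4].CO/[CH:9]=[CH:3]/[N+](=O)[O-]>>CO[C@H:9]1[CH2:4][N:7]=[C:1](C)[C@@H:3]1[N+](=O)[O-]`. Here C1-C3 forms and C4-C9 forms, and the product is `CO[C@H]1CN=C(C)[C@@H]1[N+](=O)[O-]`, with the nitro-bearing carbon next to the carbon that holds the methyl group. I'll keep the name nitro-bearing carbon at substituted carbon path for it. The other pairing is `C[C:1]#[N+:7][CH2-:4].CO/[CH:9]=[CH:3]/[N+](=O)[O-]>>CO[C@H:9]1[C:1](C)=[N:7][CH2:4][C@@H:3]1[N+](=O)[O-]`. Here C1-C9 forms and C4-C3 forms, and the product is `CO[C@H:9]1[C:1](C)=[N:7][CH2:4][C@@H:3]1[N+](=O)[O-]`, with the nitro-bearing carbon next to the ring methylene. Its name is the nitro-bearing carbon at unsubstituted carbon path. On both, C3-C9 drops to a single bond and C1-N7 drops to a double bond. The methyl, methoxy and nitro groups stay where they are drawn; the pairing is what differs.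

The forecaster reasoned that the nitro group and the methoxy group would pull the alkene the same way. The forecaster reasoned that C9 would be the carbon a nucleophile should attack. It thought, probably mistakenly, that C4 would be the nucleophilic end and C1 the electrophilic end: in a simple nitrile ylide the nucleophilic end is usually the nitrile carbon, here C1. It reasoned that a bond from C4 to C9 would leave the developing negative charge on C3, where the nitro group could spread it. From its view of the ylide's polarity, the forecaster argued that the pairing of C4 with C3 and C1 with C9 would be a mismatch at both ends. The forecaster judged that electronics would decide between the two. The forecaster expected that the nitro-bearing carbon at substituted carbon path would have the lower barrier. It expected a definite gap between the two paths.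

One convention for all that comes: unless something else is named, an energy here is an electronic energy at ωB97M-V/def2-TZVP on geometries from B3LYP-D3(BJ)/def2-SVP in the gas phase, and a barrier is counted from the separated molecules. The ordering of the two barriers: the blind forecast that the nitro-bearing carbon at substituted carbon path would have the lower barrier does not hold: the barrier in electronic energy above the separated molecules at ωB97M-V/def2-TZVP//B3LYP-D3(BJ)/def2-SVP in the gas phase on the nitro-bearing carbon at unsubstituted carbon path, 0.9 kcal/mol, is lower than that on the nitro-bearing carbon at substituted carbon path, 2.3 kcal/mol. The blind forecast of 4.0 kcal/mol for the gap by which the nitro-bearing carbon at substituted carbon path would lie below the other, both barriers taken in electronic energy above the separated molecules at ωB97M-V/def2-TZVP//B3LYP-D3(BJ)/def2-SVP in the gas phase, came out 5.4 kcal/mol too large.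

Next, the two saddle points, each on its own. The bond data need a convention too: the charges are IAO charges and the bond orders are of Wiberg's kind, in the IAO basis, at B3LYP-D3(BJ)/def2-SVP. The transition state is early in both paths. Each path has two forming bonds, and the question is how far each has come. The two forming bonds have made 21% of their change in bond order on average at the transition state of the nitro-bearing carbon at substituted carbon path, and at the transition state of the nitro-bearing carbon at substituted carbon path, C4-C9 is further along than C1-C3. Over to the other pairing: the two forming bonds have made 23% of their change in bond order on average at the transition state of the nitro-bearing carbon at unsubstituted carbon path, and C1-C9 is further along than C4-C3 at the transition state of the nitro-bearing carbon at unsubstituted carbon path. Side by side, the mean share of their change in bond order that the two forming bonds have made at the transition state of the nitro-bearing carbon at unsubstituted carbon path, 23%, and that at the transition state of the nitro-bearing carbon at substituted carbon path, 21%, are about the same. How evenly the two forming bonds have moved is a separate number: the synchronicity at the transition state of the nitro-bearing carbon at substituted carbon path, 0.60, is larger than that at the transition state of the nitro-bearing carbon at unsubstituted carbon path, 0.53.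

Back to the energies. The barrier in electronic energy above the separated molecules at ωB97M-V/def2-TZVP//B3LYP-D3(BJ)/def2-SVP in the gas phase of the nitro-bearing carbon at substituted carbon path lies 1.4 kcal/mol above that of the nitro-bearing carbon at unsubstituted carbon path. The nitro-bearing carbon at unsubstituted carbon path is favoured over the nitro-bearing carbon at substituted carbon path, of the paths computed. The products have their own pair of values: the reaction energy in electronic energy between the separate, relaxed molecules of the two sides at ωB97M-V/def2-TZVP//B3LYP-D3(BJ)/def2-SVP in the gas phase on the nitro-bearing carbon at unsubstituted carbon path, -74.7 kcal/mol, and that on the nitro-bearing carbon at substituted carbon path, -74.0 kcal/mol, are about the same. The geometry calculation has its own pair as well: the barrier in electronic energy above the separated molecules at B3LYP-D3(BJ)/def2-SVP in the gas phase on the nitro-bearing carbon at substituted carbon path, -0.9 kcal/mol, is higher than that on the nitro-bearing carbon at unsubstituted carbon path, -2.3 kcal/mol.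

Last come the charges on the carbons that carry the new bonds. On the methyl-bearing carbon, the charge on C1 at the transition state of the nitro-bearing carbon at unsubstituted carbon path, 0.10 e, is more negative than that at the transition state of the nitro-bearing carbon at substituted carbon path, 0.14 e. The alkene carbons carry a charge of -0.19 e on C3 at the transition state of the nitro-bearing carbon at substituted carbon path and a charge of 0.08 e on C9. On the other pairing they carry a charge of -0.24 e on C3 at the transition state of the nitro-bearing carbon at unsubstituted carbon path and a charge of 0.10 e on C9. The methylene end comes next: the charge on C4 at the transition state of the nitro-bearing carbon at unsubstituted carbon path, -0.23 e, is more positive than that at the transition state of the nitro-bearing carbon at substituted carbon path, -0.32 e. And the charge on C4 beside the barrier?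

In this pair the lower barrier in electronic energy above the separated molecules at ωB97M-V/def2-TZVP//B3LYP-D3(BJ)/def2-SVP in the gas phase goes with the less negative charge on C4 at the transition state.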